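Start with the rings: a benzene ring fused to a five-membered sulfur ring, and a second benzene ring attached to the sulfur ring by one single bond. You asked how tall the barrier is to turning about that single bond? Here is the molecule: `c1c2[c:1]([c:9](-[c:8]3[c:2](ccc[cH:10]3)[CH3:3])[c:5]([Cl:4])s2)[cH:6]c(COc2ccc([C@@H](C#CC)Cc3nnn[nH]3)cc2)c1`. The moving part is C9-C8, with C9 in the sulfur ring and C8 in the methyl-bearing benzene ring. What happens here is the passage of two joined aromatic rings through a common plane. Of the four atoms beside the axis, C2 bears a methyl group, C10 bears a hydrogen, C5 bears a chlorine and C1 belongs to a fused ring. The sulfur is bonded to C5 and to the second fusion carbon, and H6 sits on the benzene carbon beside C1. From the fused benzene ring, a tail runs through an ether oxygen to a third benzene ring, which carries a carbon bearing an alkyne and an arm ending in a tetrazole. The energies and geometries were produced by OrbMol v2, a neural network potential.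

The forecaster, working from the drawing alone, reasoned that chlorine and methyl each pushed against the opposite ring and that conjugation across the bond was too weak to compete, leaving the rings at the start just short of perpendicular, with a small tilt easing the contacts unequally. The named route was judged the easier of the two planar ones, as it spared chlorine from meeting methyl head-on. Each edge still forced a substituent past a hydrogen, and the forecaster pictured the central bond stretching, the exocyclic bonds bending and the rings buckling. The five-membered ring seemed to help, its wider exterior angles splaying the chlorine and the peri hydrogen away from the other ring. The barrier was therefore placed below that of a comparable six-membered biaryl with three ortho groups. The ether, alkyne and tetrazole tail looked too remote to matter, and the forecaster settled on a hindered rotation, though not a locked one.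

Now open the calculation, energy first. Counting starts at the first minimum, in gas-phase electronic energy. The turn costs a barrier of 32.7 kcal/mol. The path was followed from a single initial conformer. For the barrier the guess came to 15.0 kcal/mol, 17.7 kcal/mol too low. End minus start comes to 0.1 kcal/mol, and the two count as level.

Turn next to the shape. The angle between the two ring planes reads 9° in the transition structure, against about 70° at the start and about 70° at the end. The forecast of 80° for the twist at the start was about 10° too wide. At the saddle point C5 faces C10 and C1 faces C2, and the torsion angle C5-C9-C8-C2 is 175° in the transition state. Follow each edge in turn. Where C5 passes C10, Cl4···H10 closes to 2.23 Å in the transition state. On the edge where C1 faces C2, the closest contact at the transition state is H6···H3 at 1.81 Å. Then look at the moving bond and the angle beside it. C9-C8 runs from 1.48 Å through 1.52 Å in the transition structure to 1.48 Å. The angle C1-C9-C8 runs from 124° at the start to 130° at the saddle and to 123° at the end. The passage with C5 facing C2 was not computed. Keep one last thing in mind about where all these figures come from. The potential mimics ωB97M-V/def2-TZVPD.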